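`[H]/N=C\[CH:2]=[CH:8]\[N:7](C)/C(C)=N/[H]`

Let us start with the bonds. N7-C2 forms, and that is the only new bond we have to draw. C8-C2 drops to a single bond in the same step. Here is the whole change with its labels: `[H]/N=C\[CH:2]=[CH:8]\[N:7](C)/C(C)=N/[H]>>[H]/N=C\[C@H:2]1[CH-:8][N@@+:7]1(C)/C(C)=N/[H]`.

In the reactant `[H]/N=C\[CH:2]=[CH:8]\[N:7](C)/C(C)=N/[H]`, N7 carries a methyl group and the carbon of an amidine-type unit, and it is attached to C8. C8 is double-bonded to C2, and C2 carries the carbon of an imine group. In the product `[H]/N=C\[C@H:2]1[CH-:8][N@@+:7]1(C)/C(C)=N/[H]`, N7 has four substituents and a formal positive charge, C8 has a formal negative charge, and N7, C8 and C2 make a three-membered ring. At the saddle point the reacting atoms form a ring of three atoms as well: N7, C8 and C2.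

Now we need energies, and we write the convention on the board once: energies are given in electronic energy at B3LYP-D3(BJ)/def2-SVP in the gas phase, unless something else is named, and a barrier is counted from the minimum at the reactant end of the path. The saddle point and the minima on both sides are optimised there, and every other level is a single point on those structures.

What do we want to know? How high is the barrier for closing this ring? How much does that number move when we take the dispersion term away? How much does it move when we go to the other level with the other basis set?

We take the shifts before the barriers. On the dispersion term the calculation tells us that at B3LYP-D3(BJ)/def2-SVP, in electronic energy, the D3(BJ) dispersion term lowers the barrier, counted from the minimum at the reactant end of the path, by 2.1 kcal/mol. Going on to the next level, the calculation tells us that in electronic energy in the gas phase, the change from B3LYP-D3(BJ)/def2-SVP to ωB97M-V/def2-TZVP//B3LYP-D3(BJ)/def2-SVP lowers the barrier, counted from the minimum at the reactant end of the path, by 4.1 kcal/mol.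

Then come the barriers themselves, in the same order of levels. The calculation gives a 92.1 kcal/mol barrier in electronic energy above the minimum at the reactant end of the path at B3LYP-D3(BJ)/def2-SVP in the gas phase. With the dispersion term left out it gives a 94.2 kcal/mol barrier in electronic energy above the minimum at the reactant end of the path at B3LYP/def2-SVP//B3LYP-D3(BJ)/def2-SVP in the gas phase. For the remaining level it gives an 88.1 kcal/mol barrier in electronic energy above the minimum at the reactant end of the path at ωB97M-V/def2-TZVP//B3LYP-D3(BJ)/def2-SVP in the gas phase.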